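`O=C(CO)[CH:2]=[O:1]`

One bond has to be made and one has to be broken: O1-H2 forms, and C2-H2 breaks. The reactant is `O=C(CO)[CH:2]=[O:1]`. In it C2 is the aldehyde carbon; it carries H2, it is doubly bonded to O1, and its third neighbour is the ketone carbon, which in turn bears the hydroxymethyl group. The product is `[O-]C(CO)=[C+:2][OH:1]`. Here the former H2 sits on O1, so the aldehyde oxygen has turned into a hydroxyl oxygen, and C2 is left with two neighbours only. As drawn, C2 carries a formal positive charge, the former ketone oxygen carries a formal negative charge, and the double bond lies between C2 and the former ketone carbon. H2 moves from an atom to its direct neighbour. The reacting atoms C2, O1 and H2 therefore close a ring of three atoms at the transition state.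

Three questions are open. How high is the barrier for such a shift? Where on the path does the transition state lie? And where does H2 stand between its two partners as the energy passes its top?

Two conventions come in front of the numbers. For the energies, what follows is electronic energy at B3LYP-D3(BJ)/def2-SVP in the gas phase wherever nothing else is named, with each barrier counted from the minimum at the reactant end of the path. For the bonds, the bond orders are of Wiberg's kind, in the IAO basis.

The place to look on the reactant side of the top is H2 and its two distances, one to the carbon it leaves and one to the oxygen it goes to. In the calculation, at 28% of the stretch of the path in which the bonds change the electronic energy at B3LYP-D3(BJ)/def2-SVP in the gas phase is 87.3 kcal/mol above the minimum at the reactant end of the path, with O1-H2 at 1.22 Å (bond order 0.28), C2-H2 at 1.23 Å (0.55).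

The next thing to locate is the top itself. Along the computed path, the transition state comes at 35% of the stretch of the path in which the bonds change. At that place, at 35% of the stretch of the path in which the bonds change the electronic energy at B3LYP-D3(BJ)/def2-SVP in the gas phase is 87.8 kcal/mol above the minimum at the reactant end of the path, with O1-H2 at 1.18 Å (bond order 0.35), C2-H2 at 1.26 Å (0.48). As for its character, judged by how far the bond changes have come, the transition state is central.

The height of the climb is then given at two levels. The path's own top corresponds to an 87.8 kcal/mol barrier in electronic energy above the minimum at the reactant end of the path at B3LYP-D3(BJ)/def2-SVP in the gas phase. A single-point energy on the same geometries gives an 85.4 kcal/mol barrier in electronic energy above the minimum at the reactant end of the path at ωB97M-V/def2-TZVP//B3LYP-D3(BJ)/def2-SVP in the gas phase.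

How do the two bonds to H2 change along the stretch? For the bond to carbon, C2-H2 reaches half of its change at 37% of the stretch of the path in which the bonds change. For the bond to oxygen, O1-H2 reaches half of its change at 45% of that stretch. On the form of the profile, the path runs in one stage.

What remains is the product end. There the things to look at are the hydroxyl group on O1, what is left between C2 and H2, and the energy that the molecule keeps. Close to the end of the stretch, at 94% of the stretch of the path in which the bonds change the electronic energy at B3LYP-D3(BJ)/def2-SVP in the gas phase is 65.1 kcal/mol above the minimum at the reactant end of the path, with O1-H2 at 0.98 Å (bond order 0.76), C2-H2 at 1.57 Å (0.05).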